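Student: When somebody quotes "the barrier" of this cycloaddition, which number is meant?

Start with the drawn structures, `Cl[C:2]#[N+:3][O-:4]` and `CO/[CH:7]=[CH:9]\C`. C2 carries a chlorine atom and sits next to N3, which bears the formal positive charge, while O4 bears the negative one. In the other molecule C7 carries a methoxy group and C9 a methyl group. C2-C9 forms and O4-C7 forms, which closes the ring of `CO[C@@H:7]1[O:4][N:3]=[C:2](Cl)[C@@H:9]1C`.

The forecaster reasoned that the methoxy group on the alkene and the chlorine on the dipole would ease the addition. It thought that the two substituents on the bond-forming carbons would work against this. For the reaction energy the forecaster argued that two new sigma bonds would replace two pi bonds and that the charge separation would vanish. It expected the lost conjugation of the methoxy oxygen with the alkene to trim the gain.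

Now a convention is needed: unless something else is named, an energy here is an electronic energy at ωB97M-V/def2-TZVP on geometries from B3LYP-D3(BJ)/def2-SVP in the gas phase, and a barrier is counted from the separated molecules. For the saddle point the calculation gives a barrier of 6.8 kcal/mol in electronic energy above the separated molecules at ωB97M-V/def2-TZVP//B3LYP-D3(BJ)/def2-SVP in the gas phase. The blind forecast of 11.0 kcal/mol for the barrier in electronic energy above the separated molecules at ωB97M-V/def2-TZVP//B3LYP-D3(BJ)/def2-SVP in the gas phase came out 4.2 kcal/mol too high. On the energy of the whole step, the blind forecast of -48.0 kcal/mol for the reaction energy in electronic energy between the separate, relaxed molecules of the two sides at ωB97M-V/def2-TZVP//B3LYP-D3(BJ)/def2-SVP in the gas phase came out 18.7 kcal/mol too high.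

Zero-point energy is the vibrational energy that a molecule keeps even in its lowest state. With it included, the same saddle point has a barrier of 7.8 kcal/mol in electronic energy with zero-point energy above the separated molecules at ωB97M-V/def2-TZVP//B3LYP-D3(BJ)/def2-SVP in the gas phase. Next comes the enthalpy: going from electronic energy to enthalpy at B3LYP-D3(BJ)/def2-SVP in the gas phase moves the barrier, counted from the separated molecules, by 0.0 kcal/mol, which counts as about the same. The harmonic free energy yields a barrier of 21.5 kcal/mol in free energy (harmonic, 1 atm) above the separated molecules at ωB97M-V/def2-TZVP//B3LYP-D3(BJ)/def2-SVP in the gas phase. With the low modes treated after Grimme, the result is a barrier of 20.2 kcal/mol in free energy (low modes after Grimme, 1 atm) above the separated molecules at ωB97M-V/def2-TZVP//B3LYP-D3(BJ)/def2-SVP in the gas phase. Changing the standard state as well leaves a barrier of 18.3 kcal/mol in free energy (low modes after Grimme, 1 M) above the separated molecules at ωB97M-V/def2-TZVP//B3LYP-D3(BJ)/def2-SVP in the gas phase.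

The last thing to vary is the level of theory: on the geometries optimised at B3LYP-D3(BJ)/def2-SVP, the saddle point's and those of the minima on both sides, the barrier in electronic energy above the separated molecules in the gas phase comes to 0.5 kcal/mol at B3LYP-D3(BJ)/def2-SVP, -1.4 kcal/mol at B3LYP-D3(BJ)/6-31G(d), 1.8 kcal/mol at PBE0-D3(BJ)/def2-SVP, 8.2 kcal/mol at ωB97X-D/def2-TZVP and 6.8 kcal/mol at ωB97M-V/def2-TZVP. Against the level of the geometry, going from B3LYP-D3(BJ)/def2-SVP to ωB97X-D/def2-TZVP//B3LYP-D3(BJ)/def2-SVP, in electronic energy in the gas phase, raises the barrier, counted from the separated molecules, by 7.6 kcal/mol.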